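`c1ccc([C:9](/[CH:8]=[CH:5]\[CH3:2])=[O:1])cc1`

Two bonds are at stake on this board: H2-C2 has to break and H2-O1 has to form, in `c1ccc([C:9](/[CH:8]=[CH:5]\[CH3:2])=[O:1])cc1>>c1ccc(/[C:9](=[CH:8]/[CH:5]=[CH2:2])[OH:1])cc1`. As drawn, from left to right, this step is a [1,5] sigmatropic shift of hydrogen from a methyl group, cis to the carbonyl group, to the oxygen of an enone or enal, giving a dienol. Let us read the drawing slowly. H2 starts on the methyl carbon C2 and ends on the carbonyl oxygen O1, and the chain between them runs through C5, C8 and C9, with the phenyl ring on C9. Along that chain C2-C5 rises to a double bond, C8-C9 rises to a double bond, C5-C8 drops to a single bond and C9-O1 drops to a single bond.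

So we have things to ask. How high is the barrier for carrying H2 across? From which point do we start counting? And how far does the number move when the level changes while the geometries stay put? We need a convention before we can say anything: the level is ωB97M-V/def2-TZVP//B3LYP-D3(BJ)/def2-SVP in the gas phase, the energies are given in electronic energy and a barrier is counted from the reactant at its lowest located minimum, unless something else is named. For carrying H2 from C2 to O1, the calculation gives a barrier that comes to 30.4 kcal/mol in electronic energy above the reactant at its lowest located minimum at ωB97M-V/def2-TZVP//B3LYP-D3(BJ)/def2-SVP in the gas phase.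

Now the zero. The whole step lives in one molecule, and the path we follow has a starting point of its own. Taken from there, the same saddle point has a barrier that comes to 30.4 kcal/mol in electronic energy above the minimum at the reactant end of the path at ωB97M-V/def2-TZVP//B3LYP-D3(BJ)/def2-SVP in the gas phase.

Next we leave every structure where it stands and change only the way the energy is calculated. With the saddle point and the minima on both sides kept as optimised at B3LYP-D3(BJ)/def2-SVP, the barrier in electronic energy above the reactant at its lowest located minimum in the gas phase comes to 27.4 kcal/mol at B3LYP-D3(BJ)/def2-SVP, 32.3 kcal/mol at M06-2X/6-31G(d), 25.7 kcal/mol at PBE0-D3(BJ)/def2-SVP, 29.8 kcal/mol at ωB97X-D/def2-SVP and 30.4 kcal/mol at ωB97M-V/def2-TZVP. We go through these one at a time, each against the level that supplied the geometries. To begin, going from B3LYP-D3(BJ)/def2-SVP to M06-2X/6-31G(d)//B3LYP-D3(BJ)/def2-SVP, in electronic energy in the gas phase, raises the barrier, counted from the reactant at its lowest located minimum, by 4.9 kcal/mol. Then, going from B3LYP-D3(BJ)/def2-SVP to PBE0-D3(BJ)/def2-SVP//B3LYP-D3(BJ)/def2-SVP, in electronic energy in the gas phase, lowers the barrier, counted from the reactant at its lowest located minimum, by 1.7 kcal/mol. And for the remaining entry on our board, going from B3LYP-D3(BJ)/def2-SVP to ωB97X-D/def2-SVP//B3LYP-D3(BJ)/def2-SVP, in electronic energy in the gas phase, raises the barrier, counted from the reactant at its lowest located minimum, by 2.4 kcal/mol.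

That leaves where the step leads. The dienol `[CH2:2]=[CH:5]/[CH:8]=[C:9](\[OH:1])c1ccccc1` carries the former H2 on O1. The path shows a 10.1 kcal/mol reaction energy in electronic energy between the minima at the two ends of the path at B3LYP-D3(BJ)/def2-SVP in the gas phase. The step carries a 10.0 kcal/mol reaction energy in electronic energy between the minima at the two ends of the path at ωB97M-V/def2-TZVP//B3LYP-D3(BJ)/def2-SVP in the gas phase.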